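A: On seeing `[H]/N=C([N:1]=[CH2:8])/[C:2](N)=[CH:5]\N` go to `[H]/N=C1/[C:2](=[NH2+])[C@@H:5](N)[N:1]1[CH2-:8]`, the forecaster thought of a lone pair on N1 reaching for C5 to close a four-membered ring.
B: What did it make of that pairing?
A: The forecaster judged the two ends to be electronically mismatched. It reasoned that C5 would be a poor electrophile, since it carries an amino group. It thought that N1 would be only a middling nucleophile within its conjugated system.
B: And the electrons that have to make room?
A: The forecaster mistakenly pictured the pi electrons of C2-C5 pushed onto the amino nitrogen at C2 (that nitrogen is a donor, and as drawn gives its lone pair to form a double bond with C2), and it pictured those of C8-N1 retreating onto the terminal methylene. The product would then carry separated charges on groups attached to a small ring, and the forecaster assumed that nothing in the gas phase would stabilise them.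
B: So a costly product. What followed for the saddle point?
A: The forecaster reasoned that the product should lie high above the reactant, and that the transition state should look like it. It expected the charge separation to be largely developed there. It expected the new ring bond to be short at that point, close to a stretched single bond. For the barrier, the forecaster argued that lost conjugation, the small ring and the carbanion would all cost energy.
B: Then to the calculation. As drawn, C5-N1 forms. How long is that bond at the saddle point?
A: The optimised structure has C5-N1 at 1.87 Å at the transition state, and the path ends with C5-N1 at 1.51 Å at the product end of the path. On that distance, the blind forecast of 1.80 Å for C5-N1 at the transition state came out 0.07 Å too short, which counts as a hit.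
B: Lengths are one measure. What about bond orders and charges?
A: A word on definitions: charges are IAO charges and bond orders are Wiberg bond orders in the IAO basis, at B3LYP-D3(BJ)/def2-SVP. The saddle point shows a C5-N1 bond order of 0.49 at the transition state, along with a C8-N1 bond order of 1.67 and a C2-C5 bond order of 1.09.
B: And the two atoms that join?
A: The nitrogen goes from a charge of -0.26 e on N1 at the reactant end of the path to a charge of -0.16 e on N1 at the transition state. The carbon goes from a charge of 0.00 e on C5 at the reactant end of the path to a charge of 0.10 e on C5 at the transition state.
B: Does the path have any pause in it?
A: Along the path the bonds change in one stage.
B: How far along is the new bond at the top?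
A: By bond order, C5-N1 has covered 56% of the way to its product bond order at the transition state. As for where the saddle point sits, the blind forecast that the transition state would be late does not hold: this is a central transition state.
B: Now the energies. What is the convention?
A: For everything that comes next, barriers are counted from the minimum at the reactant end of the path; unless something else is named they are given in electronic energy, in the gas phase, at ωB97M-V/def2-TZVP//B3LYP-D3(BJ)/def2-SVP. The ring closure comes with a 42.7 kcal/mol reaction energy in electronic energy between the minima at the two ends of the path at ωB97M-V/def2-TZVP//B3LYP-D3(BJ)/def2-SVP in the gas phase.
B: And the climb, across the functionals?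
A: In the calculation, keeping the structures of the saddle point and of the minima on both sides as B3LYP-D3(BJ)/def2-SVP gave them, the barrier in electronic energy above the minimum at the reactant end of the path in the gas phase is 47.9 kcal/mol at B3LYP-D3(BJ)/def2-SVP, 51.8 kcal/mol at M06-2X/def2-TZVP and 52.2 kcal/mol at ωB97M-V/def2-TZVP.
B: Which leaves the height of the barrier.
A: The blind forecast of 42.0 kcal/mol for the barrier in electronic energy above the minimum at the reactant end of the path at ωB97M-V/def2-TZVP//B3LYP-D3(BJ)/def2-SVP in the gas phase came out 10.2 kcal/mol too low.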